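Right, everyone, eyes on the reaction: `CC(C)[C:8](C)=[C:7]=O.COC(=O)[CH:4]=[O:6]>>COC(=O)[C@H:4]1[C@:8](C)(C(C)C)[C:7](=O)[O:6]1`.

What sits on the reacting atoms? Take the left-hand partner. C8 carries a methyl group and an isopropyl group, with the branching carbon of the isopropyl group standing directly next to C8, and it has no hydrogen of its own. C8 is doubly bonded to C7, and C7 has a second double bond, to an oxygen atom, so you are looking at a ketene.

Now the right-hand partner. C4 is an aldehyde carbon: it holds one hydrogen, a double bond to O6, and the ester group, whose carbonyl carbon stands directly next to C4. The methoxy end of that ester group keeps all its bonds across the arrow.

What do you find on the right of the arrow? C8 is bonded to C4, and C7 is bonded to O6. Walk round the ring and you pass C4, C8, C7 and O6, then come back to C4: four ring atoms, a lactone with its carbonyl at C7.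

How many bonds form? Two: C8-C4 and C7-O6. You get one carbon-carbon link and one carbon-oxygen link. And the double bonds? C8-C7 drops to a single bond, and C4-O6 drops to a single bond. The oxygen on C7 keeps its double bond and becomes the ring carbonyl.

What has happened to the two carbons that met? C8 now has four carbon neighbours: the methyl group, the isopropyl group, C7 and C4. C4 has its hydrogen, the ester group, C8 and O6. Each is a stereocentre in the product as drawn, and the two stand side by side in the ring.

So how high is the pass on the way to this ring?

No structure was relaxed in a solvent: each number there rests on single points at the gas-phase geometries and is set against the gas phase; energies are electronic, at B3LYP-D3(BJ)/def2-SVP, the barrier counted from the complex of the two partners; 0.5 kcal/mol or less counts as about the same. For this step the calculation gives a barrier of 26.9 kcal/mol in the gas phase. Acetonitrile lowers the barrier by 1.3 kcal/mol in the conductor-like model and lowers it by 1.0 kcal/mol in SMD. Toluene lowers the barrier by 0.7 kcal/mol in the conductor-like model and lowers it by 0.4 kcal/mol in SMD: the second counts as about the same as in the gas phase. In the conductor-like model the barrier comes out 0.6 kcal/mol lower in acetonitrile than in toluene. By charge is meant the IAO charge. The labelled atoms are C8 and C7 of the ketene and C4 and O6 of the aldehyde group, and at them C8-C4 and C7-O6 form, and C8-C7 and C4-O6 each drop to a single bond. The labelled atoms bear about as much charge, whatever its sign, at the transition state as at the reactant end of the path. Take 100 steps computed alike whose labelled atoms bear about as much charge, signs aside, at the transition state: acetonitrile in the conductor-like model lowers the barrier in 55 of them, leaves it about the same in 33 and raises it in 12; this step is among the 55 with the lower barrier; in SMD acetonitrile lowers this step's barrier.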